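Question: for the rearrangement `N[C:1](=O)[CH2:2]/[C:4](O)=[CH:8]/O>>N[C:1](=O)[C@@H:8](O)[C:4](O)=[CH2:2]`, what would one forecast from the structures alone for the barrier, for the two partial bond lengths and for the position of the transition state, and what does the calculation give?

On seeing the structures, the forecaster thought of a migrating amide group. It pictured C1 as a bridge between the two outer carbons of a three-carbon unit, and it expected both partial bonds to be stretched and weak. The forecaster reasoned that a shift of this kind would have no easy thermal option, since the migrating carbon would have to invert or lean on its own carbonyl group to keep bonding at both termini. It expected either choice to demand distortion, and it concluded that the barrier should exceed what ordinary pericyclic steps cost. The forecaster thought that the hydroxyl groups would help somewhat by making the accepting carbon welcome the amide carbon. The forecaster judged that reactant and product should be close in energy. From that closeness and from the symmetric look of the bridge it inferred that the transition state should be central. It expected the forming bond to be a touch longer than the breaking one.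

What the drawn structures show is this. In the reactant `N[C:1](=O)[CH2:2]/[C:4](O)=[CH:8]/O`, the amide carbon C1 is bonded to the methylene carbon C2, C2 is bonded to C4, and C4 carries a hydroxyl group and a double bond to C8, which carries a hydroxyl group of its own. In the product `N[C:1](=O)[C@@H:8](O)[C:4](O)=[CH2:2]`, C1 is bonded to C8, and C2 is a terminal methylene carbon. Between the two pictures, C1-C8 forms and C2-C1 breaks. C2-C4 rises to a double bond, and C4-C8 drops to a single bond. The reacting atoms C1, C2, C4 and C8 make up a ring of four atoms at the transition state.

Bond orders (Wiberg, IAO basis) and IAO charges are ours, at B3LYP-D3(BJ)/def2-SVP on the geometries of the RGD1 data set. The saddle point and the energies are that set's own: electronic energies at B3LYP-D3/TZVP in the gas phase, each side as the set optimised it. The set assigned the saddle point to this reaction with a trained classifier, and it reports no path followed from it at a DFT level.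

The geometry of the bridge comes next, and the calculation gives 1.80 Å for C1-C8 and 1.84 Å for C2-C1 at the transition state. The bond orders there describe C1-C8 with a bond order of 0.57 and C2-C1 with a bond order of 0.58. In the three-carbon unit the calculation gives C2-C4 with a bond order of 1.17 and C4-C8 with a bond order of 1.12. On how far the changes have come: on average the two forming and breaking bonds stand at 51% of their change in bond order. The charges give 0.41 e on C1 and -0.41 e on C2.

Now the energies. The calculation gives a barrier of 79.2 kcal/mol above the reactant. For the balance between the two sides it gives a reaction energy that comes to 2.3 kcal/mol. For the back reaction it gives a 76.9 kcal/mol reverse barrier above the product.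

The verdicts are taken item by item. On the position of the saddle point: the blind forecast that the transition state would be central holds: this is a central transition state. On the forming bond: the blind forecast of 2.15 Å for C1-C8 at the transition state is 0.35 Å longer than the calculated value. On the breaking bond: the forecast of 2.10 Å for C2-C1 is 0.26 Å longer than the calculated value. On the height of the climb: the blind forecast of 45.0 kcal/mol for the barrier lies 34.2 kcal/mol under the calculated value.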